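Bonds to make and break in `c1coc([N:2]=[C:6]=[N:10]c2ncco2)n1.[O:3]=[CH:7][OH:1]>>c1coc([NH:2]/[C:6](=[N:10]/c2ncco2)[O:3][CH:7]=[O:1])n1`: N2-H1 forms, C6-O3 forms, O1-H1 breaks.

The step drawn here, read from left to right, is an addition of a carboxylic acid to a carbodiimide over a ring of six, giving the O-acylisourea.

Partner A is `[C:6](=[N:2]c1ncco1)=[N:10]c1ncco1`, which bears N2, C6 and N10, and partner B is `[O:3]=[CH:7][OH:1]`, which bears O1, O3, C7 and H1. In partner A, C6 sits between N2 and N10 with a double bond to each, and each of those two nitrogens carries a ring. Those rings are five-membered, each with one oxygen and one nitrogen, and the ring carbon attached to the chain stands between those two. In partner B, C7 carries one hydrogen, a double bond to O3 and a single bond to O1, and H1 sits on O1.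

H1 has to travel from O1 to N2, while O3 bonds to C6. The drawn product has its double bond from C7 to O1, so C7-O1 rises to a double bond and O3-C7 drops to a single bond: the two oxygens swap roles. N2-C6 drops to a single bond as well, and N2 ends up carrying the former H1. The double bond to N10 stands on both sides of the drawing.

Open questions. Does the hydrogen transfer run on its own, or do all three bonds change along one path? Where between the two ends does the saddle point lie? Which partner gives up electrons? How high is the climb, and where does the step end?

The optimised saddle point has N2-H1 at 1.41 Å and C6-O3 at 1.80 Å and O1-H1 at 1.11 Å at the transition state. For scale, the reactant end has O1-H1 measuring 0.99 Å at the reactant end of the path. At the other end of the path come N2-H1 measuring 1.02 Å at the product end of the path and C6-O3 measuring 1.40 Å.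

Next, how far has each bond come? For this, bond orders are Wiberg bond orders in the IAO basis and charges are IAO charges, at B3LYP-D3(BJ)/def2-SVP. The saddle point carries N2-H1 with a bond order of 0.33 at the transition state, C6-O3 with a bond order of 0.45 and O1-H1 with a bond order of 0.52. N2-H1 has covered 35% of the way to its product bond order, and O1-H1 has covered 35% of the way to its product bond order. N2-H1 and O1-H1 are about equally far along at the transition state. C6-O3 has covered 47% of the way to its product bond order at the transition state. On average the three forming and breaking bonds stand at 39% of their change in bond order, and the saddle point is early. The calculation also has a synchronicity of 0.90 at the transition state.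

Along the path C6-O3 and N2-H1 change together, and along the path C6-O3 and O1-H1 change together. The path has a single stage.

Now the electrons: partner B has given up 0.12 e of charge at the transition state, and partner A has taken up 0.12 e of charge at the transition state.

Then the climb. Here the level is ωB97M-V/def2-TZVP//B3LYP-D3(BJ)/def2-SVP in the gas phase, energies are told in electronic energy and a barrier is measured from the separated molecules, save where something else is named. The calculation gives an 11.8 kcal/mol barrier above the separated molecules, in electronic energy at ωB97M-V/def2-TZVP//B3LYP-D3(BJ)/def2-SVP in the gas phase. Beside it stands a 6.0 kcal/mol barrier above the separated molecules, in electronic energy at B3LYP-D3(BJ)/def2-SVP in the gas phase.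

What does bending each partner into shape cost, and what comes back once they interact? The 27.2 kcal/mol of electronic energy to distort partner A, the 13.4 kcal/mol of electronic energy to distort partner B and the electronic interaction energy of -34.6 kcal/mol between them add up to the barrier of 6.0 kcal/mol in electronic energy above the separated molecules at B3LYP-D3(BJ)/def2-SVP in the gas phase.

Where does the step end? Computed, it ends with a reaction energy of -16.0 kcal/mol between the separate, relaxed molecules of the two sides, in electronic energy at ωB97M-V/def2-TZVP//B3LYP-D3(BJ)/def2-SVP in the gas phase.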